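Four bonds carry the change in `C[C:9]1=[C:2](C)[C@H:1](Cl)[C:7]1=O>>C[C:9](/[C:2](C)=[CH:1]\Cl)=[C:7]=O`, and C7-C1 is the one that breaks. C7-C9 rises to a double bond. C2-C1 rises to a double bond as well, and C9-C2 drops to a single bond. The molecule on the left is a four-membered ring, and the molecule on the right has no ring. C1 holds the chlorine and a hydrogen, C7 holds the oxygen, and C2 and C9 hold a methyl group each. On the right, C7 has two double bonds, one to C9 and one to oxygen.

The step drawn here, read from left to right, is an electrocyclic ring opening of a cyclobutenone to a vinylketene.

How high is the climb to the saddle point? Which of several correct numbers deserves the name "the barrier"? What happens to that number when the kind of energy changes, and what happens when the same geometries go to other levels? And where does the step end up relative to its start?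

To put numbers on any of this, a convention comes first: the level is ωB97M-V/def2-TZVP//B3LYP-D3(BJ)/def2-SVP in the gas phase and the energies are given in electronic energy, unless something else is named; a barrier is counted from the reactant at its lowest located minimum. For the ring opening, the calculation finds a 38.2 kcal/mol barrier in electronic energy above the reactant at its lowest located minimum at ωB97M-V/def2-TZVP//B3LYP-D3(BJ)/def2-SVP in the gas phase.

That is the plain starting figure, and the corrections can now be taken one at a time. Zero-point energy is the vibrational energy that a molecule keeps even at absolute zero. With that term included, the ring opening has a 36.5 kcal/mol barrier in electronic energy with zero-point energy above the reactant at its lowest located minimum at ωB97M-V/def2-TZVP//B3LYP-D3(BJ)/def2-SVP in the gas phase. Going from electronic energy to electronic energy with zero-point energy at B3LYP-D3(BJ)/def2-SVP in the gas phase lowers the barrier, counted from the reactant at its lowest located minimum, by 1.7 kcal/mol.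

Enthalpy is the next stop, and here the step has a 36.5 kcal/mol barrier in enthalpy above the reactant at its lowest located minimum at ωB97M-V/def2-TZVP//B3LYP-D3(BJ)/def2-SVP in the gas phase. Going from electronic energy to enthalpy at B3LYP-D3(BJ)/def2-SVP in the gas phase lowers the barrier, counted from the reactant at its lowest located minimum, by 1.6 kcal/mol.

Free energy comes next, and the ring opening shows a 36.4 kcal/mol barrier in free energy (harmonic, 1 atm) above the reactant at its lowest located minimum at ωB97M-V/def2-TZVP//B3LYP-D3(BJ)/def2-SVP in the gas phase. Going from electronic energy to free energy (harmonic, 1 atm) at B3LYP-D3(BJ)/def2-SVP in the gas phase lowers the barrier, counted from the reactant at its lowest located minimum, by 1.7 kcal/mol. What about the low modes? Their treatment brings a 36.4 kcal/mol barrier in free energy (low modes after Grimme, 1 atm) above the reactant at its lowest located minimum at ωB97M-V/def2-TZVP//B3LYP-D3(BJ)/def2-SVP in the gas phase. Going from electronic energy to free energy (low modes after Grimme, 1 atm) at B3LYP-D3(BJ)/def2-SVP in the gas phase lowers the barrier, counted from the reactant at its lowest located minimum, by 1.8 kcal/mol.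

The standard state is the last choice on this line. The harmonic treatment now comes to a 36.4 kcal/mol barrier in free energy (harmonic, 1 M) above the reactant at its lowest located minimum at ωB97M-V/def2-TZVP//B3LYP-D3(BJ)/def2-SVP in the gas phase. Its partner is a 36.4 kcal/mol barrier in free energy (low modes after Grimme, 1 M) above the reactant at its lowest located minimum at ωB97M-V/def2-TZVP//B3LYP-D3(BJ)/def2-SVP in the gas phase.

Now leave the geometries alone and swap the method used on them. With the saddle point and the minima on both sides kept as optimised at B3LYP-D3(BJ)/def2-SVP, the barrier in electronic energy above the reactant at its lowest located minimum in the gas phase comes to 35.5 kcal/mol at B3LYP-D3(BJ)/def2-SVP, 36.7 kcal/mol at B3LYP/6-31G(d), 35.9 kcal/mol at B3LYP-D3(BJ)/6-31G(d), 37.6 kcal/mol at M06-2X/def2-TZVP and 38.2 kcal/mol at ωB97M-V/def2-TZVP. Each swap can also be set against the level that made the geometries. For the first swap, going from B3LYP-D3(BJ)/def2-SVP to B3LYP/6-31G(d)//B3LYP-D3(BJ)/def2-SVP, in electronic energy in the gas phase, raises the barrier, counted from the reactant at its lowest located minimum, by 1.1 kcal/mol. For the second, going from B3LYP-D3(BJ)/def2-SVP to B3LYP-D3(BJ)/6-31G(d)//B3LYP-D3(BJ)/def2-SVP, in electronic energy in the gas phase, moves the barrier, counted from the reactant at its lowest located minimum, by 0.4 kcal/mol, which counts as about the same. For the third, going from B3LYP-D3(BJ)/def2-SVP to M06-2X/def2-TZVP//B3LYP-D3(BJ)/def2-SVP, in electronic energy in the gas phase, raises the barrier, counted from the reactant at its lowest located minimum, by 2.0 kcal/mol.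

Where does the step lead? The opening has a reaction energy of 4.1 kcal/mol in electronic energy between the minima at the two ends of the path at B3LYP-D3(BJ)/def2-SVP in the gas phase. It also has a reaction energy of 6.8 kcal/mol in electronic energy between the minima at the two ends of the path at ωB97M-V/def2-TZVP//B3LYP-D3(BJ)/def2-SVP in the gas phase.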